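The forecaster saw the structures, the list of bonds that change, the level, the medium and what was asked. It saw no number of the calculation: no energy, no length, no bond order. The drawing, with labels: `O=[N+]([O-])[C:9]1=[C:4](Cl)[C@H:5]2CC[C@@H:1]1[C:8]2=[O:7]>>[O+:7]#[C-:8].O=[N+]([O-])[C:9]1=[CH:1]CC[CH:5]=[C:4]1Cl`.

As drawn, from left to right, this step is a cheletropic loss of carbon monoxide from a cyclic ketone to a diene.

Reading the labels for later. C8 carries O7 as a ketone and is joined to C5 and C1, so it is a one-carbon bridge. C1 and C5 are also linked by two methylene carbons on one side and, on the other, by C9 and C4, which are double-bonded to each other. C9 carries the nitro group and C4 the chlorine. C1 is bonded to C9 and C5 to C4, so each bridgehead sits next to one substituted alkene carbon. The diene `O=[N+]([O-])[C:9]1=[CH:1]CC[CH:5]=[C:4]1Cl` is a six-membered ring, and `[C-:8]#[O+:7]` is the carbon monoxide. Two bonds break: C5-C8 and C1-C8. C5-C4 rises to a double bond, C9-C1 rises to a double bond, and C4-C9 drops to a single bond. C8-O7 ends as the triple bond drawn for the small product.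

The forecaster reasoned that losing so stable a diatomic and gaining a conjugated diene would release a lot of energy. It concluded that the transition state should be early, with both breaking bonds moderately stretched. The forecaster argued that the nitro group on C9 should support developing pi character at C1 more than the chlorine on C4 would at C5. It expected C1-C8 to be the longer of the two breaking bonds at the transition state. The forecaster assumed that a bridged ketone of this ring size would give up carbon monoxide on heating but not spontaneously at room temperature. The forecaster reasoned that the electron-poor alkene should lower the barrier somewhat against an unsubstituted parent by stabilising a polarised transition state.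

Now the calculation. The path runs in one stage, and the saddle point has a single imaginary frequency of 481i cm-1. The bridge bonds come next, one at a time. For the bond to C5 the optimised structures have C5-C8 at 1.55 Å at the reactant end of the path and C5-C8 at 2.20 Å at the transition state. The forecast of 2.04 Å for C5-C8 is 0.16 Å shorter than the calculated value. The bond to C1 comes with C1-C8 at 1.55 Å at the reactant end of the path and C1-C8 at 2.04 Å at the transition state. The forecast of 2.15 Å for C1-C8 is 0.11 Å longer than the calculated value and counts as a hit. But the forecast that C1-C8 would be the longer breaking bond at the transition state does not hold: C5-C8 is the longer.

Now the motion across the saddle point. Of the stretching of the two breaking bonds in the imaginary mode, C5-C8 makes up 35%, and of the stretching of the two breaking bonds in the imaginary mode, C1-C8 makes up 65%.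

Electron bookkeeping next. Bond orders are Wiberg bond orders in the IAO basis and charges are IAO charges, at B3LYP-D3(BJ)/def2-SVP. The two breaking bonds show a bond order of 0.33 for C5-C8 at the transition state and a bond order of 0.43 for C1-C8. In the ring, the two future double bonds stand at a bond order of 1.41 for C5-C4 and a bond order of 1.32 for C9-C1. The bond between the alkene carbons has a bond order of 1.31 for C4-C9, and the carbonyl has a bond order of 2.28 for C8-O7. As progress, C5-C8 stands at 63% of its change in bond order, and C1-C8 stands at 53% of its change in bond order. The two breaking bonds have made 58% of their change in bond order on average, and the saddle point carries a synchronicity of 0.91 at the transition state. The blind forecast that the transition state would be early does not hold: the transition state is central.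

Charges, atom by atom. The carbonyl carbon has C8 with a charge of 0.40 e at the reactant end of the path and C8 with a charge of 0.21 e at the transition state. The bridgehead bonded to C9 shows C1 with a charge of -0.16 e at the reactant end of the path and C1 with a charge of -0.09 e at the transition state. Its partner bonded to C4 has C5 with a charge of -0.16 e at the reactant end of the path and C5 with a charge of -0.13 e at the transition state.

Last comes the height of the climb. Energies are given in electronic energy at ωB97M-V/def2-TZVP//B3LYP-D3(BJ)/def2-SVP in the gas phase, unless something else is named, and a barrier is counted from the minimum at the reactant end of the path. Solvent gets a quick check. Going from the gas phase to the SMD (solvation model based on density) continuum model of acetonitrile at B3LYP-D3(BJ)/def2-SVP, in electronic energy, raises the barrier, counted from the reactant at its lowest located minimum, by 2.2 kcal/mol. Going from the gas phase to the SMD (solvation model based on density) continuum model of toluene at B3LYP-D3(BJ)/def2-SVP, in electronic energy, raises the barrier, counted from the reactant at its lowest located minimum, by 1.8 kcal/mol. Going from the gas phase to a conductor-like polarizable continuum model of toluene at B3LYP-D3(BJ)/def2-SVP, in electronic energy, moves the barrier, counted from the reactant at its lowest located minimum, by 0.6 kcal/mol, which counts as about the same.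

The barrier itself comes next, method by method. On the geometries optimised at B3LYP-D3(BJ)/def2-SVP, the saddle point's and those of the minima on both sides, the barrier in electronic energy above the minimum at the reactant end of the path in the gas phase comes to 33.8 kcal/mol at B3LYP-D3(BJ)/def2-SVP, 33.2 kcal/mol at B3LYP/6-31G(d), 32.6 kcal/mol at B3LYP-D3(BJ)/6-31G(d), 38.9 kcal/mol at ωB97X-D/def2-TZVP and 36.7 kcal/mol at ωB97M-V/def2-TZVP. The blind forecast of 26.0 kcal/mol for the barrier in electronic energy above the minimum at the reactant end of the path at ωB97M-V/def2-TZVP//B3LYP-D3(BJ)/def2-SVP in the gas phase lies 10.7 kcal/mol under the calculated value.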